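In `CO[CH:9]=[C:6]=O.C[C:1](C)=[C:8]=O>>CO[C@@H:9]1[C:6](=O)[C:1](C)(C)[C:8]1=O`, the ketene on the left carries a methoxy group and a hydrogen on C9, and the ketene on the right carries two methyl groups on C1. As drawn, from left to right, this step is a [2+2] cycloaddition of two ketenes to a cyclobutane-1,3-dione. The left-hand molecule, `CO[CH:9]=[C:6]=O`, is methoxyketene: C9 is double-bonded to C6, and C6 is double-bonded to oxygen. The right-hand molecule, `C[C:1](C)=[C:8]=O`, is dimethylketene: C1 is double-bonded to C8, and C8 is double-bonded to oxygen. Two new bonds join the molecules: C9-C8 forms, and C6-C1 forms. Each new bond runs from the substituted end of one ketene to the carbonyl carbon of the other. C9-C6 drops to a single bond, and C1-C8 drops to a single bond. The product, `CO[CH:9]1[C:6](=O)[C:1](C)(C)[C:8]1=O`, has a four-membered ring of C9, C6, C1 and C8, in that order, in which C6 and C8 are the two ketone carbons, each bonded to both C1 and C9. Every barrier is taken from the separated molecules; the level is B3LYP-D3(BJ)/def2-SVP throughout, and the kind of energy is electronic; the structures are the gas-phase ones throughout, and a solvent model is laid on them in single-point calculations. From the gas phase to a conductor-like polarizable continuum model of toluene this step's barrier goes from 12.9 kcal/mol to 11.1 kcal/mol, a shift of -1.8 kcal/mol with the change of medium. Among the steps counted for the class, 51 in all, the barrier shifts by a median of -2.5 kcal/mol, in eight of ten steps by -3.5 kcal/mol to -1.7 kcal/mol; this step, itself counted, lies within that span. Where a further step of this class comes in, to get the barrier in the conductor-like model of toluene, take 2.5 kcal/mol off the one in the gas phase, the margin being 1.0 kcal/mol, the span's greatest distance from the median; the margin is as wide as the shift scatters in the class and says nothing of a model's accuracy. Carried out on this step, the rule gives 12.9 kcal/mol less 2.5 kcal/mol, that is 10.4 kcal/mol, and the calculation in the conductor-like model of toluene has 11.1 kcal/mol, a distance of 0.7 kcal/mol, inside the margin; without the 2.5 kcal/mol of the rule the gap is 1.8 kcal/mol.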